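Notes to self on this cycloaddition. Start with the dipole, `COC(=O)C[N+:2](=[CH2:8])[O-:7]`. N2 carries O7, the methylene C8 and a methylene arm ending in the ester group. Besides N2, C8 holds only hydrogens, and O7 has no other neighbour. The alkene partner is `CC[C:1](C)=[CH2:9]`. C1 carries a methyl and an ethyl group, and C9 is a bare methylene.

Each partner has two reacting ends, which leaves two ways of joining them. One way is `COC(=O)C[N+:2](=[CH2:8])[O-:7].CC[C:1](C)=[CH2:9]>>CC[C@:1]1(C)[CH2:8][N:2](CC(=O)OC)[O:7][CH2:9]1`. There C8-C1 forms and O7-C9 forms. The other way is `COC(=O)C[N+:2](=[CH2:8])[O-:7].CC[C:1](C)=[CH2:9]>>CC[C@:1]1(C)[O:7][N:2](CC(=O)OC)[CH2:8][CH2:9]1`. There C8-C9 forms and O7-C1 forms. In both, C8-N2 drops to a single bond and C1-C9 drops to a single bond, and the reacting atoms form a ring of five atoms at the transition state. Each way of joining has an exo and an endo transition state. That makes four paths from one pair of molecules: exo substituted carbon at carbon, exo substituted carbon at oxygen, endo substituted carbon at carbon and endo substituted carbon at oxygen.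

From the structures, the forecaster reasoned that a bond from C8 to C1 would bring the nitrone carbon onto the more substituted end of the alkene. It reasoned that O7 would be the small terminus to place on C1, with C8 going to the open methylene C9. The alkyl groups on C1 should also raise the electron density at C9 and make C9 the better partner for C8. The forecaster expected that both paths with the substituted carbon at oxygen would lie below both paths with it at carbon. It thought that a bare C8 would offer little attraction in the endo arrangement, and it expected that the exo path of each pair would lie slightly below the endo one.

Now the four barriers. Unless the sentence names something else, read every energy as electronic energy at ωB97M-V/def2-TZVP on geometries from B3LYP-D3(BJ)/def2-SVP in the gas phase and every barrier as measured from the separated molecules. The blind forecast that the barriers would rise in the order the exo substituted carbon at oxygen path, the endo substituted carbon at oxygen path, the exo substituted carbon at carbon path and the endo substituted carbon at carbon path holds as far as the calculation tells them apart: in rising order of the barrier in electronic energy above the separated molecules at ωB97M-V/def2-TZVP//B3LYP-D3(BJ)/def2-SVP in the gas phase: the endo substituted carbon at oxygen path, 11.3 kcal/mol, and the exo substituted carbon at oxygen path, 11.8 kcal/mol, about the same; the exo substituted carbon at carbon path, 16.3 kcal/mol, and the endo substituted carbon at carbon path, 17.1 kcal/mol, about the same.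

Take the pair at oxygen. The barrier in electronic energy above the separated molecules at ωB97M-V/def2-TZVP//B3LYP-D3(BJ)/def2-SVP in the gas phase of the exo substituted carbon at oxygen path and that of the endo substituted carbon at oxygen path lie 0.5 kcal/mol apart, which counts as about the same. For these two, the endo substituted carbon at oxygen path and the exo substituted carbon at oxygen path lie too close to name a winner. Across the two ways of joining, the barrier in electronic energy above the separated molecules at ωB97M-V/def2-TZVP//B3LYP-D3(BJ)/def2-SVP in the gas phase of the endo substituted carbon at oxygen path lies 5.0 kcal/mol below that of the exo substituted carbon at carbon path.

Back to the structures at the saddle points. The joining of C1 to C8 shows C8-C1 at 2.16 Å and O7-C9 at 2.15 Å at the transition state of the exo substituted carbon at carbon path, beside C8-C1 at 2.13 Å and O7-C9 at 2.13 Å at the transition state of the endo substituted carbon at carbon path. The joining of C1 to O7 shows C8-C9 at 2.17 Å and O7-C1 at 2.22 Å at the transition state of the exo substituted carbon at oxygen path, beside C8-C9 at 2.20 Å and O7-C1 at 2.22 Å at the transition state of the endo substituted carbon at oxygen path.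

Charges and bond progress come next. Charges are IAO charges and bond orders are Wiberg bond orders in the IAO basis, at B3LYP-D3(BJ)/def2-SVP. The transition state is early in all four paths.

Now the two alkene carbons. One exo path carries -0.01 e on C1 at the transition state of the exo substituted carbon at carbon path and -0.23 e on C9. Its counterpart carries 0.09 e on C1 at the transition state of the exo substituted carbon at oxygen path and -0.33 e on C9.

Then the atom drawn with the negative formal charge. In rising order of the charge on O7 at the transition state: the endo substituted carbon at oxygen path, -0.48 e, and the exo substituted carbon at oxygen path, -0.47 e, about the same; the endo substituted carbon at carbon path, -0.44 e, and the exo substituted carbon at carbon path, -0.44 e, about the same.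

Does the charge on O7 go along with the barrier here?

Among the four paths, in every pair that differs in both, the lower barrier in electronic energy above the separated molecules at ωB97M-V/def2-TZVP//B3LYP-D3(BJ)/def2-SVP in the gas phase goes with the more negative charge on O7 at the transition state.

Now the reaction energies. In rising order of the reaction energy in electronic energy between the separate, relaxed molecules of the two sides at ωB97M-V/def2-TZVP//B3LYP-D3(BJ)/def2-SVP in the gas phase: the endo substituted carbon at oxygen path, -39.4 kcal/mol, and the exo substituted carbon at oxygen path, -39.4 kcal/mol, about the same; the exo substituted carbon at carbon path, -35.5 kcal/mol, and the endo substituted carbon at carbon path, -34.8 kcal/mol, about the same.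

Does the reaction energy go along with the barrier here?

Among the four paths, in every pair that differs in both, the lower barrier in electronic energy above the separated molecules at ωB97M-V/def2-TZVP//B3LYP-D3(BJ)/def2-SVP in the gas phase goes with the lower reaction energy between the separate, relaxed molecules of the two sides.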